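What barrier does the step `CC(=O)/[CH:3]=[N+:2](\C)[CH2-:7].CN(C)[CH:1]=[CH2:9]>>CC(=O)[C@@H:3]1[N:2](C)[CH2:7][C@H:1](N(C)C)[CH2:9]1` carry, and what margin belongs to a further step of its class?

In the dipole `CC(=O)/[CH:3]=[N+:2](\C)[CH2-:7]` an acetyl group and one hydrogen sit on C3, and a methyl group sits on N2, the middle atom, which carries the positive formal charge; C7 is a methylene end with the negative formal charge. In the alkene `CN(C)[CH:1]=[CH2:9]` a dimethylamino group and one hydrogen sit on C1, and C9 is a methylene end with no substituent. As drawn, from left to right, this step is a 1,3-dipolar cycloaddition of an azomethine ylide to an alkene.

Two bonds form. C3-C9 joins the carbon of the dipole that bears the acetyl group to the methylene end of the alkene, and C7-C1 joins the methylene end of the dipole to the carbon of the alkene that bears the dimethylamino group. The C9-C1 bond drops to a single bond, and the carbon-nitrogen double bond drawn in the dipole gives way to a single bond. The product `CC(=O)[C@@H:3]1[N:2](C)[CH2:7][C@H:1](N(C)C)[CH2:9]1` holds a new five-membered ring of N2, C3, C9, C1 and C7, free of formal charges, with drawn stereocentres at C3, which bears the acetyl group, and at C1, which bears the dimethylamino group.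

One level throughout, B3LYP-D3(BJ)/def2-SVP, geometries and harmonic frequencies included; 298.15 K, ideal gases at 1 atm each; in this class two molecules meet at the saddle point; each barrier is taken from the separated molecules. To reach a free energy of activation the electronic barrier is corrected for zero-point energy, for thermal enthalpy and, through minus the temperature times its change, for entropy. For this step the calculation gives 7.0 kcal/mol in electronic energy and 21.1 kcal/mol in free energy: its correction is +14.1 kcal/mol. At the saddle point the two partners travel and tumble as one body; the free motion that is lost shows in the entropy term, +13.3 kcal/mol by itself. 170 steps of the class are counted: their median correction is +14.3 kcal/mol, and four of five run from +13.3 kcal/mol to +15.2 kcal/mol; this step's correction lies inside that range. An estimate for a further step of the class: its electronic barrier and 14.3 kcal/mol on top, give or take 1.0 kcal/mol; at least four counted steps in five bear that out. 7.0 kcal/mol plus 14.3 kcal/mol makes 21.3 kcal/mol; computed: 21.1 kcal/mol; the gap, 0.2 kcal/mol, lies inside the margin.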